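Begin with the drawn structures, and read them with me: `CC1(C)CCC[C@]2(C)[C@H]([OH:3])C(C=O)=C[C@H](OC(=O)/C=C/c3ccccc3)[C@@H]12.CC(C)[C:9](=O)[n+:1]1ccc(N2CCCC2)cc1.C[C:6](=O)[O-:4]>>CC(C)[C:9](=O)[O:3][C@@H]1C(C=O)=C[C@H](OC(=O)/C=C/c2ccccc2)[C@H]2C(C)(C)CCC[C@]12C.C[C:6](=O)[OH:4].c1c[n:1]ccc1N1CCCC1`. On the left, O3 is the alcohol oxygen and carries H3. N1 is the positively charged ring nitrogen, bonded to the acyl carbon C9, and O4 is the negatively charged oxygen of the acetate. On the right, O3 is bonded to C9 in an ester, O4 carries the former H3, and N1 is a neutral ring nitrogen. O3-C9 and H3-O4 form; C9-N1 and O3-H3 break. The step is an acyl transfer from an acyl pyridinium ion to an alcohol, with a carboxylate taking the proton.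

What can you say from the pictures alone? The forecaster was shown the structures, the changing bonds, the method and the questions, and no number. The forecaster pictured O3 attacking C9 in one concerted passage, with H3 moving to O4 and the pyridine leaving C9. In the gas phase the reactants should form a tight ion pair, and that contact should raise the barrier. The forecaster reasoned that strongly basic acetate would make O3 highly nucleophilic. The forecaster assumed that the pyrrolidine group would make the pyridinium less electrophilic. The isobutyryl branch and the quaternary ring carbon should both add to the cost of approach. The enal should slightly reduce the nucleophilicity of O3. The forecaster inferred a single figure for the barrier from these effects. Both partial bonds should be clearly stretched at the saddle point, since the new bond would form as the pyridine left. The forecaster assumed that O3-C9 would be longer than the final ester bond.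

Now to the calculation. The source of both geometries and energies is OrbMol v2 (a neural network potential). The potential was built to copy ωB97M-V with def2-TZVPD. A small network taught on like steps at the potential's target DFT level adjusted the electronic energies and left the geometries unchanged. Numbers mean gas-phase electronic energy, counted from the minimum on the reactant side; at the reactant end the molecules form one complex.

How high is the climb? This step has an activation barrier of 8.0 kcal/mol. The blind guess of 13.0 kcal/mol for the barrier came out 5.0 kcal/mol too high. And the step as a whole? It comes with an energy change of -14.9 kcal/mol from the first minimum to the last, where the products lie together as one complex. Only one starting arrangement and conformer of the partners was followed.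

Turn to the proton. The computation gives O3-H3 of length 1.01 Å at the reactant end and an O3-H3 distance of 1.24 Å at the saddle point. On the acetate side you find H3-O4 of length 1.18 Å at the saddle and an H3-O4 distance of 0.98 Å at the product end.

What about the bond orders? The bond orders are Wiberg's, computed with GFN2-xTB. Around the proton the saddle point has an O3-H3 bond order of 0.35 in the transition structure and an H3-O4 bond order of 0.47. Within the acetate stands a C6-O4 bond order of 1.31. At the acyl carbon you read an O3-C9 bond order of 0.36 and a C9-N1 bond order of 0.81.

And the lengths at the acyl carbon? Take the bond to the ring nitrogen: the optimised structures have C9-N1 measuring 1.49 Å at the path's reactant end and a C9-N1 distance of 1.54 Å in the transition structure. The forecast of 1.75 Å for C9-N1 turned out 0.21 Å too long. The bond to the alcohol oxygen remains, with O3-C9 measuring 1.93 Å at the saddle point and an O3-C9 distance of 1.36 Å at the path's product end. The blind forecast of 1.75 Å for O3-C9 at the saddle was 0.18 Å too short. The electronic energies include no zero-point energy, and a hydrogen moves in this step. The path ends with the pyridine off the carbon, and a shallow adduct in between cannot be ruled out at the reference level.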